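`COC(=O)[C:5]1=[C:10](C(F)(F)F)[C@:9]2(Cl)[C:1](=O)[O:2][C@H:3]1[CH:11]=[CH:8]2`

A: C9 carries a chlorine, and next to it C10 carries the trifluoromethyl group. C5 carries the ester group, and C3 carries a hydrogen and O2. C1 is a carbonyl carbon joined to both C9 and O2, so a bridge links C9 to C3. The step as drawn is `COC(=O)[C:5]1=[C:10](C(F)(F)F)[C@:9]2(Cl)[C:1](=O)[O:2][C@H:3]1[CH:11]=[CH:8]2>>O=[C:1]=[O:2].COC(=O)[c:5]1[cH:3][cH:11][cH:8][c:9](Cl)[c:10]1C(F)(F)F`.

B: What kind of step is that?

A: The step drawn here, read from left to right, is a retro-Diels-Alder loss of carbon dioxide from the bicyclic adduct of a 2-pyrone and an alkyne.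

B: Which bonds go?

A: Two bonds break, C9-C1 and C3-O2. C1 and O2 leave in carbon dioxide, and C3, C5, C10, C9, C8 and C11 remain as a benzene ring.

B: What height would someone guess from the drawing alone?

A: The forecaster reasoned that the step was an allowed thermal process. It expected the barrier to depend on how early the new ring would be felt along the path.

B: And the substituents?

A: The forecaster judged that the chlorine on C9 would weaken the C9-C1 bond. It reasoned that the ester and trifluoromethyl groups would accept charge as the ring flattened. That help should ease the climb to the saddle point.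

B: And the step as a whole?

A: The forecaster reasoned that the benzene ring and the strong carbonyl bonds of carbon dioxide would outweigh the weak bonds lost. It expected energy to be released even with entropy left out.

B: Then the numbers.

A: What follows is electronic energy at ωB97M-V/def2-TZVP on geometries from B3LYP-D3(BJ)/def2-SVP in the gas phase wherever nothing else is named, with each barrier counted from the reactant at its lowest located minimum. The saddle point stands at a 20.6 kcal/mol barrier in electronic energy above the reactant at its lowest located minimum at ωB97M-V/def2-TZVP//B3LYP-D3(BJ)/def2-SVP in the gas phase. For the climb, the blind forecast of 27.0 kcal/mol for the barrier in electronic energy above the reactant at its lowest located minimum at ωB97M-V/def2-TZVP//B3LYP-D3(BJ)/def2-SVP in the gas phase came out 6.4 kcal/mol too high.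

B: What comes with the vibrations?

A: Zero-point energy is the vibrational energy that a molecule keeps even at absolute zero. With it, the step has an 18.8 kcal/mol barrier in electronic energy with zero-point energy above the reactant at its lowest located minimum at ωB97M-V/def2-TZVP//B3LYP-D3(BJ)/def2-SVP in the gas phase.

B: Enthalpy next?

A: Enthalpy brings a 19.0 kcal/mol barrier in enthalpy above the reactant at its lowest located minimum at ωB97M-V/def2-TZVP//B3LYP-D3(BJ)/def2-SVP in the gas phase.

B: And free energy?

A: The harmonic treatment gives an 18.3 kcal/mol barrier in free energy (harmonic, 1 atm) above the reactant at its lowest located minimum at ωB97M-V/def2-TZVP//B3LYP-D3(BJ)/def2-SVP in the gas phase. The other standard state gives an 18.3 kcal/mol barrier in free energy (harmonic, 1 M) above the reactant at its lowest located minimum at ωB97M-V/def2-TZVP//B3LYP-D3(BJ)/def2-SVP in the gas phase.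

B: What about the low modes?

A: Their treatment yields an 18.5 kcal/mol barrier in free energy (low modes after Grimme, 1 atm) above the reactant at its lowest located minimum at ωB97M-V/def2-TZVP//B3LYP-D3(BJ)/def2-SVP in the gas phase. Its counterpart at the other standard state comes to an 18.5 kcal/mol barrier in free energy (low modes after Grimme, 1 M) above the reactant at its lowest located minimum at ωB97M-V/def2-TZVP//B3LYP-D3(BJ)/def2-SVP in the gas phase.

B: Now keep the geometries and change the method.

A: With the saddle point and the minima on both sides kept as optimised at B3LYP-D3(BJ)/def2-SVP, the barrier in electronic energy above the reactant at its lowest located minimum in the gas phase comes to 15.8 kcal/mol at B3LYP-D3(BJ)/def2-SVP, 19.3 kcal/mol at PBE0-D3(BJ)/def2-SVP, 21.1 kcal/mol at ωB97X-D/def2-SVP, 19.7 kcal/mol at ωB97X-D/def2-TZVP and 20.6 kcal/mol at ωB97M-V/def2-TZVP.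

B: Counted against the level of the geometries?

A: Going from B3LYP-D3(BJ)/def2-SVP to PBE0-D3(BJ)/def2-SVP//B3LYP-D3(BJ)/def2-SVP, in electronic energy in the gas phase, raises the barrier, counted from the reactant at its lowest located minimum, by 3.5 kcal/mol. Next, going from B3LYP-D3(BJ)/def2-SVP to ωB97X-D/def2-SVP//B3LYP-D3(BJ)/def2-SVP, in electronic energy in the gas phase, raises the barrier, counted from the reactant at its lowest located minimum, by 5.3 kcal/mol. Then, going from B3LYP-D3(BJ)/def2-SVP to ωB97X-D/def2-TZVP//B3LYP-D3(BJ)/def2-SVP, in electronic energy in the gas phase, raises the barrier, counted from the reactant at its lowest located minimum, by 3.9 kcal/mol.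

B: Where does the step lead?

A: The step shows a -51.2 kcal/mol reaction energy in electronic energy between the minima at the two ends of the path at ωB97M-V/def2-TZVP//B3LYP-D3(BJ)/def2-SVP in the gas phase. The calculation also reports a -56.7 kcal/mol reaction energy in electronic energy between the minima at the two ends of the path at B3LYP-D3(BJ)/def2-SVP in the gas phase. Last comes a -47.5 kcal/mol reaction energy in electronic energy between the separate, relaxed molecules of the two sides at ωB97M-V/def2-TZVP//B3LYP-D3(BJ)/def2-SVP in the gas phase. The blind forecast of -52.0 kcal/mol for the reaction energy in electronic energy between the separate, relaxed molecules of the two sides at ωB97M-V/def2-TZVP//B3LYP-D3(BJ)/def2-SVP in the gas phase came out 4.5 kcal/mol too low.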